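`C/[N:6]=[N+:9](\C)[N-:8]C1CCC1.FC(F)(F)[C:7]#[CH:2]`

Methyl groups sit on N6 and N9 and a cyclobutyl group sits on N8 in the reaction `C/[N:6]=[N+:9](\C)[N-:8]C1CCC1.FC(F)(F)[C:7]#[CH:2]>>C[N:6]1[N:9](C)[N:8](C2CCC2)[C:7](C(F)(F)F)=[CH:2]1`, while the other partner carries a trifluoromethyl group on C7 and one hydrogen on C2. As drawn, from left to right, this step is a 1,3-dipolar cycloaddition of an azimine to an alkyne.

The azimine `C/[N:6]=[N+:9](\C)[N-:8]C1CCC1` is an open chain of three nitrogen atoms. N6 stands at one end of the chain and is doubly bonded to the central atom, N9. N9 carries the formal positive charge. N8, at the other end, is singly bonded to N9 and carries the formal negative charge. Each of the three nitrogen atoms bears one carbon substituent, and none of them bears hydrogen. The alkyne `FC(F)(F)[C:7]#[CH:2]` has its triple bond between C2 and C7. C7 is bonded to the carbon of the trifluoromethyl group, which bears three fluorine atoms, and C2 is the open end of the alkyne, with its hydrogen.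

Two bonds form in this step: N6-C2 and N8-C7. The end of the chain with the methyl group joins the alkyne carbon with the hydrogen, and the end with the cyclobutyl group joins the alkyne carbon with the trifluoromethyl group. N6-N9 drops to a single bond, and C2-C7 drops to a double bond. N9-N8 is drawn as a single bond on both sides of the arrow. No bond breaks, and every atom of both partners stays in the product. The bonds of the cyclobutyl ring, the bonds to the methyl groups and the bonds to fluorine stand outside the list of bonds that change.

In the product `C[N:6]1[N:9](C)[N:8](C2CCC2)[C:7](C(F)(F)F)=[CH:2]1`, the atoms N6, N9, N8, C7 and C2 are closed into a ring, in that sequence. N6 is bonded to its methyl group, N9 and C2. N9 is bonded to N6, its methyl group and N8. N8 is bonded to N9, the cyclobutyl group and C7. Each nitrogen atom now has three single bonds, and the drawn product is neutral at every atom. The trifluoromethyl group stands on C7, next to N8 and its cyclobutyl group, and the hydrogen stands on C2, next to N6 and its methyl group. The double bond of the ring lies between C7 and C2.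

How far a bond has come means the share that it has made of its change in Wiberg bond order between the path's two ends; energies are electronic, at B3LYP-D3(BJ)/def2-SVP, in the gas phase, counted from the complex of the two partners. This step's barrier is 14.9 kcal/mol and its reaction energy -53.7 kcal/mol. The saddle point in numbers: N6-C2 2.05 Å (bond order 0.40) and N8-C7 2.27 Å (bond order 0.28). There the two forming bonds have come 31% of their way on the mean; in its class, 158 steps computed alike, the median is 30% and eight of ten lie between 28% and 32%: this step lies at the upper edge of that span, within a point of its end. These steps split at their median reaction energy, -51.5 kcal/mol: the more downhill half has its saddle points at a median of 29%, the other half at 30%: within a point of each other: in this class the two halves do not part; this step is of the more downhill half. Taken class by class, 87 classes computed alike: the classes' saddle points lie at a median of 27% in the third with the most downhill median reaction energies (-107.9 kcal/mol to -31.5 kcal/mol), 39% in the middle third, 51% in the third at the uphill end (-9.5 kcal/mol to +39.7 kcal/mol); this step's class, at -51.5 kcal/mol, belongs to the first third; for related steps textbooks know this direction, the more downhill the earlier the saddle point, as the Hammond postulate. Within 2 points of the median of this step's class: there lie eight of ten or more of its steps, and so much a next step of the class has to allow for.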